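Which bonds have to be made and broken in `[N-:7]=[N+:1]=[O:2].C[C:4]#[C:3]c1ccc(Cl)cc1>>C[c:4]1[n:7][n:1][o:2][c:3]1-c1ccc(Cl)cc1`? None is drawn as breaking; O2-C3 and N7-C4 have to be made. The step drawn here, read from left to right, is a 1,3-dipolar cycloaddition of nitrous oxide to an alkyne.

Which atoms does each molecule bring? Nitrous oxide is a chain of three atoms, N7, N1 and O2, joined by two double bonds as drawn. The formal negative charge stands on the end atom N7, the formal positive charge on the central atom N1, and the other end, O2, carries no formal charge. The alkyne brings its triple bond, C3-C4.

What sits at the two carbons? C3 bears a para-chlorophenyl group, and C4 bears a methyl group.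

What is new in the product? A ring of five atoms, with one oxygen, two nitrogens and two carbons, closes through O2-C3 and N7-C4. C3 now bears O2 beside its para-chlorophenyl group, and C4 bears N7 beside its methyl group. O2-N1 drops to a single bond, C3-C4 drops from a triple to a double bond and is now a bond of the ring, and the product is drawn with no formal charges.

Geometries from B3LYP-D3(BJ)/def2-SVP; on them electronic energies in the gas phase, barriers from the separated molecules. Between M06-2X/def2-TZVP and ωB97M-V/def2-TZVP this step's barrier moves by -3.5 kcal/mol: from 33.6 kcal/mol to 30.1 kcal/mol. The moves of 119 steps computed alike in its class have the median -3.2 kcal/mol; eight of ten of those steps lie between -3.5 kcal/mol and -3.0 kcal/mol: this step lies at the lower edge of that span. What carries over to a next step computed alike is the barrier at M06-2X/def2-TZVP plus the class's median, with an allowance of 0.3 kcal/mol, as an estimate of the barrier at ωB97M-V/def2-TZVP: in the class itself that held for eight of ten or more of the steps. Left as they are, this step's two barriers are 3.5 kcal/mol apart; the sum with the median is 30.4 kcal/mol, 0.3 kcal/mol the distance left: within the allowance. This step is itself among the 119 steps counted.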